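We stand at the board with this drawing: `c1(F)cccc(Cl)c1-c1nn(c(n1)-[c:3]1[cH:6]c(-c2ccc(cc2)Cl)c(Cl)s1)C.[CH3:8]>>C1(Cl)S[C:3]([C@@H:6]([CH3:8])C=1c1ccc(cc1)Cl)c1n(nc(n1)-c1c(F)cccc1Cl)C`. C6 carries one hydrogen and sits in a five-membered ring that also holds a sulfur atom. Its ring neighbours are C3 and the carbon bearing the chlorophenyl group. C3 is bonded to the ring sulfur and carries the triazole ring. The other ring neighbour of sulfur bears a chlorine. The methyl radical brings C8 to C6. So C6-C8 forms, and C3-C6 turns into a single bond. The change drawn is an addition of a small carbon radical to a ring carbon of a five-membered aromatic ring.

We take up a blind forecast made from these structures. The forecaster reasoned that the unpaired electron would end up on C3. The forecaster argued that sulfur and the triazole ring would stabilise that radical and lower the barrier. The forecaster expected attack at a beta carbon to cost more than attack at an alpha carbon because the adduct would lack allyl-type delocalisation. The forecaster judged the methyl radical reactive and nearly neutral in polarity, and it expected an early transition state. Joining two species into one should cost translational and rotational entropy, and that loss should add to the free energy barrier. The forecaster expected the forming bond to remain long.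

We turn to the transition state. The computation yields a C6-C8 distance of 2.24 Å in the transition state. The forecast of 2.27 Å for C6-C8 is 0.03 Å longer than the calculated value. For the new bond, the calculation also has C6-C8 of length 1.54 Å at the path's end. Then we set three pictures of the ring bond side by side: a C3-C6 distance of 1.36 Å at the start of the path, a C3-C6 distance of 1.39 Å in the transition state and a C3-C6 distance of 1.50 Å in the path's last minimum.

How high is the climb? Barriers count from the isolated molecules, as gas-phase free energy (low modes treated after Grimme, at 298 K and 1 atm). Coordinates and energies come from OrbMol v2, which is a neural network potential. We arrive at a barrier of 15.4 kcal/mol. On the height of the climb, the blind guess of 18.5 kcal/mol for the barrier lies 3.1 kcal/mol over the calculated value. And where does the step finish? The optimised molecules give a -13.8 kcal/mol reaction energy between the isolated, relaxed molecules of the two sides. The barrier belongs to one starting conformer. The potential approximates ωB97M-V/def2-TZVPD. To agree with DFT on similar steps, the energy of the separated reactants was raised by four tenths of a kcal/mol.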